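Look at what sits on the reacting atoms in `C/N=C1/C[CH2:1][O:8]1>>C/N=C1/C[C-:1]=[O+:8]1.[H][H]`: C1 is a ring methylene carbon carrying H1a and H1b, and its neighbour O8 is the ring oxygen. A hydrogen-hydrogen bond forms, two carbon-hydrogen bonds break and a carbon-oxygen single bond becomes a double bond: this step and the other members of its class, steps that start from one molecule, taken from two public data sets and computed anew, share this pattern of bonds. The class takes in which changing bonds share an atom and leaves out all else in a structure; in size the members go up to 8 non-hydrogen atoms.

What are you looking at on the left? You have one neutral molecule built on a four-membered ring, and you can walk that ring once: C1, O8, a carbon bearing a carbon-nitrogen double bond outside the ring, then a second methylene carbon that closes back to C1. The nitrogen of that double bond carries a methyl group. This places the double bond on the carbon next to O8, while the second methylene is the other neighbour of C1.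

Which bonds change? C1-H1a and C1-H1b break, and both of them belong to the same carbon. H1a-H1b forms, joining those two hydrogens to each other. C1-O8 rises to a double bond. And at the saddle point? There C1, H1a and H1b form a three-membered ring, with O8 outside it. What comes out at the right? You get two molecules: a free hydrogen molecule, and a ring in which C1, stripped of both hydrogens, bears a formal negative charge and O8 bears a formal positive charge.

Electronic energies in the gas phase, barriers from the minimum at the reactant end of the path; both levels on geometries from B3LYP-D3(BJ)/def2-SVP. This step's barrier reads 94.3 kcal/mol at B3LYP-D3(BJ)/def2-SVP and 97.6 kcal/mol at ωB97M-V/def2-TZVP, a move by +3.3 kcal/mol. For that change the class's median is +3.7 kcal/mol over 76 steps computed alike; eight of ten lie between +2.7 kcal/mol and +4.7 kcal/mol; this step lies inside that span. The barrier at ωB97M-V/def2-TZVP of a next step computed alike is estimated by its barrier at B3LYP-D3(BJ)/def2-SVP with the class's median added, give or take 1.0 kcal/mol: of the steps counted, eight of ten or more bear that out. With nothing added this step's barriers at B3LYP-D3(BJ)/def2-SVP and at ωB97M-V/def2-TZVP lie 3.3 kcal/mol apart; the class's median added gives a sum of 98.0 kcal/mol, 0.4 kcal/mol away: within the allowance. This step is itself among the 76 steps counted.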